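`CS[C:2](=[S:4])[O:5][c:8]1cccc(-c2ccoc2)c1`

I have to make C8-S4 and break C8-O5 in `CS[C:2](=[S:4])[O:5][c:8]1cccc(-c2ccoc2)c1>>CS[C:2]([S:4][c:8]1cccc(-c2ccoc2)c1)=[O:5]`. The step drawn here, read from left to right, is a 1,3 shift of an aryl group from oxygen to sulfur in O-aryl thiono compounds.

I start with the left side. C8 is a carbon of the benzene ring, and it holds O5. O5 is joined to C2 by a single bond. C2 holds S4 by a double bond. C2 also carries the methylthio group. The benzene ring carries a furan ring, meta to C8.

Now the right side. C8 holds S4. S4 is joined to C2 by a single bond. C2 holds O5 by a double bond. The methylthio group is still on C2, and the furan ring is still in its place. The drawing changes no bond inside either ring.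

So C8 changes partner: O5 on the left, S4 on the right. C2 stays bonded to both O5 and S4 on both sides. The chain of O5, C2 and S4 stays whole. C2-S4 drops to a single bond. O5-C2 rises to a double bond. There are no formal charges on either side.

I write the balance down. One bond forms at C8. One bond breaks at C8. Two bonds on C2 change their drawn order. That is everything the drawing asks for.

The structures are done. I turn to the path and walk it from the reactant end. I fix my terms here. What follows is electronic energy at B3LYP-D3(BJ)/def2-SVP in the gas phase, with each barrier counted from the minimum at the reactant end of the path, wherever nothing else is named. By bond order is meant the Wiberg bond order in the IAO basis, by charge the IAO charge. Along the path the bonds change in one stage.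

Where does the transition state lie? The transition state is reached at 47% of the stretch of the path in which the bonds change.

How far along are the forming and breaking bonds there? The two forming and breaking bonds have made 53% of their change in bond order at the transition state, on average: by that measure (under 40% early, over 60% late) it is central; where it lies on the way, in per cent of the stretch, is another measure.

How high is the climb to that point? In the calculation the step has a barrier that comes to 40.4 kcal/mol in electronic energy above the minimum at the reactant end of the path at B3LYP-D3(BJ)/def2-SVP in the gas phase. Beside it stands a barrier that comes to 41.8 kcal/mol in electronic energy above the minimum at the reactant end of the path at ωB97M-V/def2-TZVP//B3LYP-D3(BJ)/def2-SVP in the gas phase.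

I go on along the path and look at C8-S4 and C8-O5. 51% into the stretch of the path in which the bonds change, the electronic energy at B3LYP-D3(BJ)/def2-SVP in the gas phase stands at 40.1 kcal/mol above the minimum at the reactant end of the path; C8-S4 is 2.30 Å long (bond order 0.58), C8-O5 is 1.91 Å long (0.35).

I keep watching the same two bonds at C8. 99% into that stretch the energy stands at 11.4 kcal/mol; C8-S4 is 1.97 Å long (bond order 0.94), C8-O5 is 2.30 Å long (0.03).

At 99% of that stretch the path is not yet at its end: the energy there lies 25.0 kcal/mol above the minimum at the product end of the path. The calculation gives a reaction energy of -13.6 kcal/mol in electronic energy between the minima at the two ends of the path at B3LYP-D3(BJ)/def2-SVP in the gas phase.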